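Question: for the loss of dihydrogen from `C/[C:8]([NH2:1])=[C:2](/C)[CH2:9]O`, how does the computed barrier differ among the levels applied to the same saddle point?

At the saddle point the reacting atoms form a ring of six atoms: N1, C8, C2, C9, H9 and H1. Written with labels, the step is `C/[C:8](=[C:2](/C)[CH2:9]O)[NH2:1]>>[H]/[N:1]=[C:8](C)/[C:2](C)=[CH:9]/O.[H][H]`. In the reactant, N1 carries H1 and is bonded to C8. C8 is doubly bonded to C2, and C2 carries C9, the carbon that bears the hydroxyl group and H9. The two hydrogen atoms stand at the two ends of this chain of four heavy atoms. The new bond H1-H9 forms and closes the ring. C9-H9 breaks, and N1-H1 breaks. Within the chain the double bond changes its place: C9-C2 rises to a double bond, C8-C2 drops to a single bond, and C8-N1 rises to a double bond. The products are `[H]/N=C(C)/C(C)=C/O` and `[H][H]`.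

The structures tell which bonds change; they give no height. How high is the saddle point above the reactant minimum, and what does the step cost from end to end? A convention comes before any energy: unless something else is named, an energy here is an electronic energy at B3LYP-D3(BJ)/def2-SVP in the gas phase, and a barrier is counted from the minimum at the reactant end of the path. For the saddle point the calculation finds a barrier of 75.5 kcal/mol in electronic energy above the minimum at the reactant end of the path at B3LYP-D3(BJ)/def2-SVP in the gas phase. The two ends of the path are separated by a reaction energy in electronic energy between the minima at the two ends of the path at B3LYP-D3(BJ)/def2-SVP in the gas phase that comes to 21.4 kcal/mol.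

Which part of this barrier belongs to the dispersion term? Single points on the same set of optimised structures answer this. Leaving the term out yields a barrier of 77.4 kcal/mol in electronic energy above the minimum at the reactant end of the path at B3LYP/def2-SVP//B3LYP-D3(BJ)/def2-SVP in the gas phase. In the comparison of the two, at B3LYP-D3(BJ)/def2-SVP, in electronic energy, the D3(BJ) dispersion term lowers the barrier, counted from the minimum at the reactant end of the path, by 1.9 kcal/mol. For the ends of the path, the result is a reaction energy in electronic energy between the minima at the two ends of the path at B3LYP/def2-SVP//B3LYP-D3(BJ)/def2-SVP in the gas phase that comes to 21.2 kcal/mol.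

What do the two remaining levels give for the same structures? The next single points deliver a barrier of 82.6 kcal/mol in electronic energy above the minimum at the reactant end of the path at M06-2X/def2-TZVP//B3LYP-D3(BJ)/def2-SVP in the gas phase. As for the shift, going from B3LYP-D3(BJ)/def2-SVP to M06-2X/def2-TZVP//B3LYP-D3(BJ)/def2-SVP, in electronic energy in the gas phase, raises the barrier, counted from the minimum at the reactant end of the path, by 7.1 kcal/mol. Here the step has a reaction energy in electronic energy between the minima at the two ends of the path at M06-2X/def2-TZVP//B3LYP-D3(BJ)/def2-SVP in the gas phase that comes to 22.4 kcal/mol.

Then comes a barrier of 81.7 kcal/mol in electronic energy above the minimum at the reactant end of the path at ωB97M-V/def2-TZVP//B3LYP-D3(BJ)/def2-SVP in the gas phase. The single points on the two minima give a reaction energy in electronic energy between the minima at the two ends of the path at ωB97M-V/def2-TZVP//B3LYP-D3(BJ)/def2-SVP in the gas phase that comes to 22.7 kcal/mol. As for the barrier, going from B3LYP-D3(BJ)/def2-SVP to ωB97M-V/def2-TZVP//B3LYP-D3(BJ)/def2-SVP, in electronic energy in the gas phase, raises the barrier, counted from the minimum at the reactant end of the path, by 6.2 kcal/mol.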